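`C=C/[CH:4]=[C:6](c1ccc(C)cc1)\[CH:1]=[CH:5]/[CH3:3]>>C=C[CH2:4]/[C:6](c1ccc(C)cc1)=[CH:1]\[CH:5]=[CH2:3]` and `C=C/[CH:4]=[C:6](CC)\[CH:1]=[CH:5]/[CH3:3]>>C=C[CH2:4]/[C:6](CC)=[CH:1]\[CH:5]=[CH2:3]`.

The pair shown is made of two reactions of a single class: from left to right as drawn, a [1,5]-sigmatropic hydrogen shift each time.

Both the 4-methylphenyl member and the ethyl member are built on one chain of seven carbon atoms, in which the named atoms run C3, C5, C1, C6, C4 and a vinyl group on C4 ends the chain. On the left-hand side of each member the chain is a triene: C3 is a methyl carbon carrying H3, and double bonds join C5 to C1 and C6 to C4, with the third in the vinyl group. On the right-hand side C4 is a methylene carbon carrying the former H3, and C3 is a terminal methylene carbon. From left to right, H3-C4 forms and H3-C3 breaks. C3-C5 rises to a double bond, C1-C6 rises to a double bond, C5-C1 drops to a single bond and C6-C4 drops to a single bond. The one group that differs stands on C6: the 4-methylphenyl group in the 4-methylphenyl member, the ethyl group in the ethyl member. C6 is an atom whose bonds change, and the group stands on it on both sides: beside the double bond to C4 on the left, beside the double bond to C1 on the right. A ring carbon of the 4-methylphenyl group is bound to C6, with the methyl group para to it on the ring; the methylene carbon of the ethyl group is bound to C6.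

The reaction energies compared are electronic ones, from the single level B3LYP-D3(BJ)/def2-SVP; one definition serves both members: right-hand side less left-hand side, taken between the reactant and the product, each at its lowest located minimum; two reaction energies within 1.0 kcal/mol of each other are too close to call; otherwise the more negative one is named as the lower; structures are not part of the comparison: reactants and products are the gas-phase ones in both media.

In the gas phase the reaction energy of the 4-methylphenyl member is 5.7 kcal/mol and that of the ethyl member 4.3 kcal/mol, so that the ethyl member lies 1.4 kcal/mol lower.

The 4-methylphenyl member's reaction energy in a conductor-like polarizable continuum model of acetonitrile amounts to 4.7 kcal/mol, the ethyl member's to 3.9 kcal/mol; with a difference of 0.8 kcal/mol no lower member is named.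

The ethyl member's reaction energy less the 4-methylphenyl member's equals the energy of an exchange on paper, in which the ethyl member's reaction runs forwards and the 4-methylphenyl member's backwards.

The 4-methylphenyl member's reaction energy shifts by -1.0 kcal/mol between the gas phase and the conductor-like model of acetonitrile; the ethyl member's shifts by -0.4 kcal/mol: the difference goes from -1.4 kcal/mol to -0.8 kcal/mol, a change of 0.6 kcal/mol.

Within the class (146 counted pairs from 105 reactions), this change of medium shifts a reaction energy by 0.4 kcal/mol and the difference within a pair by 0.3 kcal/mol, median sizes; in eight pairs out of ten the difference changes by at most 0.7 kcal/mol; 81 pairs can be ranked in the gas phase, and in the conductor-like model of acetonitrile the ranking is unchanged in 62, reversed in none and lost, as too close, in 19; that count includes this pair.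

In the case of one more pair from this class, the difference in the conductor-like model of acetonitrile can be put equal to the one in the gas phase, a rule that is off by 0.7 kcal/mol or less eight times out of ten; in 62 of the 81 ranked pairs the lower member stays the same; the 0.3 kcal/mol of a difference compares with 0.4 kcal/mol for a reaction energy on its own: larger, though not double; the counts compare one setting with the other and give no verdict on the continuum model.

This pair's own difference changes by 0.6 kcal/mol between the two settings, within the rule's 0.7 kcal/mol; in the gas phase the lower reaction energy belongs to the ethyl member; in the conductor-like model of acetonitrile the call is too close.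

How often such an estimate holds was counted on some computed cases of the class; for further cases it may hold less often.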